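In the diazo compound `COC(=O)[CH:9]=[N+:2]=[N-:3]`, C9 bears one hydrogen and a methyl ester group, attached through the carbonyl carbon of the ester. Its remaining neighbour is N2, the central atom of the diazo unit, which carries a formal positive charge, while the terminal atom N3 carries a formal negative charge. In the thiocarbonyl compound `CC[CH:8]=[S:6]`, C8 bears one hydrogen and an ethyl group and is double-bonded to S6, which has no other neighbour. The step as drawn is `COC(=O)[CH:9]=[N+:2]=[N-:3].CC[CH:8]=[S:6]>>CC[C@H:8]1[N:3]=[N:2][C@H:9](C(=O)OC)[S:6]1`. As drawn, from left to right, this step is a 1,3-dipolar cycloaddition of a diazo compound to a thiocarbonyl group.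

Two bonds form in this step. C9-S6 joins the diazo carbon to the sulfur, and N3-C8 joins the terminal nitrogen to the thiocarbonyl carbon. The diazo unit thus meets the thiocarbonyl group with its carbon end on sulfur and its nitrogen end on carbon. C9-N2 drops to a single bond, and S6-C8 drops to a single bond. N2-N3 is drawn as a double bond on both sides of the arrow, and neither nitrogen atom leaves. The drawn product `CC[C@H:8]1[N:3]=[N:2][C@H:9](C(=O)OC)[S:6]1` has a new five-membered ring made of S6, C9, N2, N3 and C8, with S6 between the two carbons and no formal charges on N2 or N3. C9 keeps the ester group and C8 the ethyl group, each beside one hydrogen, and each of these carbons is now a stereocentre with a defined configuration as drawn.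

The geometries come from B3LYP-D3(BJ)/def2-SVP; the barriers, electronic energies in the gas phase, count from the separated molecules. 4.9 kcal/mol at B3LYP-D3(BJ)/def2-SVP, 7.7 kcal/mol at B3LYP-D3(BJ)/def2-TZVP: this step's barrier moves by +2.8 kcal/mol between the two. Over 30 steps of the class, computed alike, that change has a median of +2.9 kcal/mol; its middle eight tenths run from +1.9 kcal/mol to +3.8 kcal/mol: this step lies inside that span. What to allow for on a next step of this class computed alike: 1.0 kcal/mol around the barrier at B3LYP-D3(BJ)/def2-SVP with the class's median added, as in eight of ten or more of these steps. On this step itself 4.9 kcal/mol with the median added gives 7.8 kcal/mol, 0.1 kcal/mol from the 7.7 kcal/mol at B3LYP-D3(BJ)/def2-TZVP: within that allowance; taken as it is, the barrier at B3LYP-D3(BJ)/def2-SVP misses that at B3LYP-D3(BJ)/def2-TZVP by 2.8 kcal/mol; this step is itself among the 30 steps counted.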